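Question: for the cycloaddition `CC(=O)[N-:2][N+:6](C)=[CH2:3].C1CC1[CH:4]=[CH2:8]>>CC(=O)[N:2]1[N:6](C)[CH2:3][C@@H:4](C2CC2)[CH2:8]1`, how close does a forecast made from the structures alone come to the computed barrier, to the lengths of the two forming bonds and to the position of the transition state?

The forecaster could see the drawn structures, the list of bonds that change, the method and the medium. It could see no energy, no length and no bond order from the calculation. To fix the names, partner A is `[CH2:3]=[N+:6](C)[N-:2]C(C)=O`, which bears N2, C3 and N6, and partner B is `[CH2:8]=[CH:4]C1CC1`, which bears C4 and C8. In partner A the positively charged N6 carries a methyl group and the methylene carbon C3. The negatively charged N2 carries an acetyl group. In partner B the alkene carbon C4 carries the cyclopropyl ring, and C8 is the unsubstituted end of the alkene. As drawn, C3-C4 forms and N2-C8 forms, and these two new bonds close a five-membered ring that holds both nitrogen atoms. C3-N6 drops to a single bond, and C4-C8 drops to a single bond as well.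

The forecaster reasoned that the acetyl group draws electron density away from N2. N2 should therefore be a sluggish nucleophile, and its contact with C8 was expected to remain the longer of the two. The forecaster thought that the cyclopropyl group feeds electron density toward C4 and steadies positive character developing there. The contact between C3 and C4 was therefore expected to be the shorter one. The forecaster judged that both contacts would still be away from their final lengths, and it concluded that the geometry would sit midway between the two ends. For the barrier, the forecaster argued that an alkene without an activating group would keep it from being very low. The forecaster thought that the acyl group on the dipole and the slim methylene end would keep it moderate.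

Now the calculation, beginning with geometry. The path was followed through the endo transition state, and the path has a single stage. The carbon-carbon contact comes out of the optimised saddle point with C3-C4 measuring 2.23 Å at the transition state. The forecast of 2.20 Å for C3-C4 was 0.03 Å too short, which counts as a hit. For reference, the same pair of atoms ends with C3-C4 measuring 1.55 Å at the product end of the path. The nitrogen-carbon contact is next, with N2-C8 measuring 2.25 Å at the transition state. On this second distance, the forecast of 2.38 Å for N2-C8 was 0.13 Å too long, which counts as a hit. In the finished ring the calculation has N2-C8 measuring 1.47 Å at the product end of the path.

How far have the bonds come at that point? A convention is needed for this question: charges are IAO charges and bond orders are Wiberg bond orders in the IAO basis, at B3LYP-D3(BJ)/def2-SVP. The two new contacts carry a C3-C4 bond order of 0.35 at the transition state and an N2-C8 bond order of 0.30. The two bonds that give up double-bond character stand at a C3-N6 bond order of 1.39 and a C4-C8 bond order of 1.55. Expressed as progress, on average the two forming bonds stand at 33% of their change in bond order. The same analysis assigns a synchronicity of 0.92 at the transition state. As to where the saddle point lies along the path, the blind forecast that the transition state would be central does not hold: the transition state is early.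

What remains is the energy, and here too a convention comes before any value: energies are given in electronic energy at M06-2X/def2-TZVP//B3LYP-D3(BJ)/def2-SVP in the gas phase, unless something else is named, and a barrier is counted from the complex of the two partners. The ring closure is computed with a reaction energy of -38.4 kcal/mol in electronic energy between the minima at the two ends of the path at M06-2X/def2-TZVP//B3LYP-D3(BJ)/def2-SVP in the gas phase. How high is the climb that comes before it? Keeping the structures of the saddle point and of the minima on both sides as B3LYP-D3(BJ)/def2-SVP gave them, the barrier in electronic energy above the complex of the two partners in the gas phase is 11.8 kcal/mol at B3LYP-D3(BJ)/def2-SVP, 12.1 kcal/mol at PBE0-D3(BJ)/def2-TZVP, 15.7 kcal/mol at ωB97M-V/def2-TZVP, 13.8 kcal/mol at ωB97X-D/def2-SVP and 15.9 kcal/mol at M06-2X/def2-TZVP. The blind forecast of 14.0 kcal/mol for the barrier in electronic energy above the complex of the two partners at M06-2X/def2-TZVP//B3LYP-D3(BJ)/def2-SVP in the gas phase was 1.9 kcal/mol too low, which counts as a hit.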